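Which bonds have to be made and broken between the labelled atoms in `FC(F)[C:4]#[N+:7][S-:8].C1C[C:1](=[O:9])CCO1>>FC(F)[C:4]1=[N:7][S:8][C:1]2(CCOCC2)[O:9]1`? As drawn, from left to right, this step is a 1,3-dipolar cycloaddition of a nitrile sulfide to a carbonyl group.

C4-O9 and S8-C1 have to be made, and no pair of atoms comes apart outright: two bonds lose order instead. C4-N7 is triple in the nitrile sulfide and double in the product, and O9-C1 drops to a single bond. In the nitrile sulfide, C4 carries a difluoromethyl group and N7 bears the formal positive charge. S8, at the other end of the chain, bears the formal negative charge and has N7 as its only neighbour. The ketone is a six-membered ring of five carbons and one oxygen, with the carbonyl carbon C1 opposite the ring oxygen and flanked by two methylene groups. The product is a spiro compound, in which a five-membered ring and a six-membered ring share one carbon and neither formal charge remains. That shared carbon is C1, which now bears O9, S8 and both methylene groups, while the new ring runs C4, N7, S8, C1, O9.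

Barriers are heights above the separated molecules; no structure was relaxed in a solvent model: each such model acts on the gas-phase geometries as they are; barriers are told in electronic energy, at B3LYP-D3(BJ)/def2-SVP. The barrier of this step is 3.5 kcal/mol in the gas phase, 6.0 kcal/mol in a conductor-like polarizable continuum model of toluene, and the shift is +2.5 kcal/mol. With 52 steps of this class counted, the shifts centre on a median of +1.9 kcal/mol, with eight of ten inside +1.2 kcal/mol to +2.7 kcal/mol; this step is one of the counted; it lies within that span. With a further step of the class in view, the estimate of the barrier in the conductor-like model of toluene is the value in the gas phase plus 1.9 kcal/mol, the margin being 0.8 kcal/mol (so far does the span reach from its median); the margin is as wide as the shift scatters in the class and says nothing of a model's accuracy. For the step at hand, 3.5 kcal/mol plus 1.9 kcal/mol gives 5.4 kcal/mol; the calculation in the conductor-like model of toluene gives 6.0 kcal/mol, a distance of 0.6 kcal/mol, inside the margin; the barrier in the gas phase, left as it is, lies 2.5 kcal/mol from the value computed in the conductor-like model of toluene.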